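Question: for the ring expansion `C=[C:7]1N(C)[CH:4]1[N:2]=[C:1]=N>>[H]/N=[C:1]1\[N:2]=[CH:4]N(C)[C:7]1=C`, how high is the barrier at each level applied to one set of optimised geometries, and how does each of the other levels differ from the geometry's own?

Answer. Start with the groups around the reacting atoms in `C=[C:7]1N(C)[CH:4]1[N:2]=[C:1]=N`. C7 and C4 are both members of a three-membered ring whose third member is a nitrogen that carries a methyl group. C7 also bears a methylene group outside the ring, joined by a double bond. C4 carries one hydrogen and the nitrogen N2. N2 is doubly bonded to C1, and C1 is doubly bonded to a terminal nitrogen with one hydrogen, so the side chain on C4 is a chain of three atoms with two cumulated double bonds.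

Now the product, `[H]/N=[C:1]1\[N:2]=[CH:4]N(C)[C:7]1=C`. C1-C7 forms, and C7-C4 breaks. C4-N2 rises to a double bond and C1-N2 drops to a single bond. The methylated nitrogen stays attached to both C4 and C7, so the product holds a five-membered ring made of C1, N2, C4, that nitrogen and C7. The methylene group on C7 and the imine nitrogen on C1 stay outside this ring. At the saddle point the reacting atoms C1, N2, C4 and C7 form a ring of four atoms.

The saddle point and the minima on both sides of it were optimised at B3LYP-D3(BJ)/def2-SVP in the gas phase; every other level is a single point on those geometries. What does the climb cost at the geometry's own level, and what does each other level make of it? What does the step give back? The convention comes before any energy: barriers are counted from the minimum at the reactant end of the path; unless something else is named they are given in electronic energy, in the gas phase, at B3LYP-D3(BJ)/def2-SVP.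

For the height of the saddle point, on the geometries optimised at B3LYP-D3(BJ)/def2-SVP, the saddle point's and those of the minima on both sides, the barrier in electronic energy above the minimum at the reactant end of the path in the gas phase comes to 55.4 kcal/mol at B3LYP-D3(BJ)/def2-SVP, 56.7 kcal/mol at B3LYP/def2-SVP, 56.0 kcal/mol at M06-2X/def2-TZVP and 54.2 kcal/mol at ωB97M-V/def2-TZVP.

The reaction energies belong in a paragraph of their own. At the geometry's own level the step has a reaction energy in electronic energy between the minima at the two ends of the path at B3LYP-D3(BJ)/def2-SVP in the gas phase that comes to -49.7 kcal/mol. Leaving out the dispersion term yields a reaction energy in electronic energy between the minima at the two ends of the path at B3LYP/def2-SVP//B3LYP-D3(BJ)/def2-SVP in the gas phase that comes to -47.8 kcal/mol. Next stands a reaction energy in electronic energy between the minima at the two ends of the path at M06-2X/def2-TZVP//B3LYP-D3(BJ)/def2-SVP in the gas phase that comes to -45.8 kcal/mol. The remaining level has a reaction energy in electronic energy between the minima at the two ends of the path at ωB97M-V/def2-TZVP//B3LYP-D3(BJ)/def2-SVP in the gas phase that comes to -48.7 kcal/mol.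

Then the shifts of the barrier, in the same order of levels. As for the dispersion term, at B3LYP-D3(BJ)/def2-SVP, in electronic energy, the D3(BJ) dispersion term lowers the barrier, counted from the minimum at the reactant end of the path, by 1.3 kcal/mol. Set against B3LYP-D3(BJ)/def2-SVP, M06-2X/def2-TZVP//B3LYP-D3(BJ)/def2-SVP moves the barrier, counted from the minimum at the reactant end of the path, by 0.6 kcal/mol, which counts as about the same, both in electronic energy in the gas phase. Set against B3LYP-D3(BJ)/def2-SVP, ωB97M-V/def2-TZVP//B3LYP-D3(BJ)/def2-SVP lowers the barrier, counted from the minimum at the reactant end of the path, by 1.2 kcal/mol, both in electronic energy in the gas phase.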